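The step as drawn: `c1coc(-[c:4]2nc[cH:8][n:9][n:5]2)n1.CC(C)(Br)[C:6]#[CH:3]>>CC(C)(Br)[c:6]1[cH:8]cn[c:4](-c2ncco2)[cH:3]1.[N:5]#[N:9]`. Partner A is `[cH:8]1cn[c:4](-c2ncco2)[n:5][n:9]1`, which bears C4, N5, C8 and N9, and partner B is `[CH:3]#[C:6]C(C)(C)Br`, which bears C3 and C6. Partner A is a six-membered ring with three nitrogen atoms. In that ring C4 carries an oxazole ring and is bonded to N5, C8 carries a hydrogen and is bonded to N9, and N5 and N9 are bonded to each other. In partner B, C6 carries the carbon with the bromine and the two methyl groups, while C3 carries a hydrogen. The drawing demands new bonds C8-C6 and C4-C3, and C8-N9 and N5-C4 must break, which frees N5 and N9 as dinitrogen. The step drawn here, read from left to right, is a Diels-Alder reaction of a triazine or pyridazine with an alkyne in which dinitrogen leaves in the same kinetic step. From the saddle point the path followed at this level leads down to the aromatic ring and dinitrogen and passes the bicyclic adduct's geometry without stopping at a minimum.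

What has to be known? Do the substituted carbons C4 and C6 leave the two new bonds out of balance, or do these bonds form as a pair? Along the path C4-C3 and C8-C6 change together, and the path runs in two stages through a single transition state, with no minimum between them. Do the ring bonds wait for the new ones? Along the path C8-C6 changes before C8-N9, and along the path C8-C6 changes before N5-C4. Likewise, along the path C4-C3 changes before C8-N9, and along the path C4-C3 changes before N5-C4.

How long are the four bonds at the saddle point? The optimised structure has lengths of 2.18 Å for C8-C6 and 2.16 Å for C4-C3 and 1.38 Å for C8-N9 and 1.39 Å for N5-C4 at the transition state. For comparison, the two ring bonds start from a C8-N9 distance of 1.33 Å at the reactant end of the path and an N5-C4 distance of 1.34 Å. Lengths alone leave open how far each bond has come, and the bond orders address that. Here, bond orders are Wiberg bond orders in the IAO basis and charges are IAO charges, at B3LYP-D3(BJ)/def2-SVP. Of the new bonds, C8-C6 has made 25% of its change in bond order at the transition state, and C4-C3 has made 26% of its change in bond order. Of the ring bonds, C8-N9 has made 15% of its change in bond order, and N5-C4 has made 15% of its change in bond order. The four forming and breaking bonds have made 20% of their change in bond order on average, and the transition state is early.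

Which partner gives electrons? Partner B has given up 0.06 e of charge at the transition state, and partner A has taken up 0.06 e of charge at the transition state.

Energies come next. Unless something else is named, barriers are counted from the complex of the two partners and given in free energy (harmonic, 1 M), in the gas phase, at ωB97M-V/def2-TZVP//B3LYP-D3(BJ)/def2-SVP. What does it cost to bend each partner into shape? The electronic distortion energy of partner A at B3LYP-D3(BJ)/def2-SVP in the gas phase, 25.2 kcal/mol, is larger than that of partner B, 13.7 kcal/mol. What do the bent partners offer each other in return? Their contact brings an electronic interaction energy of -20.9 kcal/mol between the two distorted partners at the transition state at B3LYP-D3(BJ)/def2-SVP in the gas phase.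

How high is the barrier? The calculation gives a barrier that comes to 29.0 kcal/mol in free energy (harmonic, 1 M) above the complex of the two partners at ωB97M-V/def2-TZVP//B3LYP-D3(BJ)/def2-SVP in the gas phase. And where does the step end? The path closes with a -102.7 kcal/mol reaction energy in free energy (harmonic, 1 M) between the minima at the two ends of the path at ωB97M-V/def2-TZVP//B3LYP-D3(BJ)/def2-SVP in the gas phase.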